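Student: What number do people mean when they quote the barrier of this cycloaddition?

Tutor: Look at the drawn structures before any number. The ylide `[CH:3]#[N+:6][CH2-:7]` has two carbon ends around N6: C3, which carries one hydrogen, and the methylene C7, which carries the formal negative charge. The alkene `[CH2:1]=[C:5](C)S(C)(=O)=O` has an unsubstituted methylene, C1, and a carbon C5 that bears both a methyl group and the methylsulfonyl group. C3-C1 forms and C7-C5 forms, giving the ring of `C[C@:5]1(S(C)(=O)=O)[CH2:1][CH:3]=[N:6][CH2:7]1`. That ring has five members, and C5 ends up with four carbon or sulfur neighbours.

The forecaster reasoned that this kind of dipole has a very high-lying occupied orbital, so that its pairing with a sulfonyl-bearing alkene should cost little. It argued that the alkene's empty orbital should be largest on C1, so that joining C7 to C5 would be the less well matched orientation, a conclusion that is probably mistaken, since this ylide's highest occupied orbital is usually taken to be largest on C3, the end that joins C1. It also expected the building of a quaternary C5 to add to the distortion cost. For the reaction energy, the forecaster reasoned that two new sigma bonds would replace two pi bonds and that the charge separation would be quenched, so that a strong release was expected.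

Now the convention: what follows is electronic energy at ωB97M-V/def2-TZVP on geometries from B3LYP-D3(BJ)/def2-SVP in the gas phase wherever nothing else is named, with each barrier counted from the separated molecules. For the saddle point the calculation gives a barrier in electronic energy above the separated molecules at ωB97M-V/def2-TZVP//B3LYP-D3(BJ)/def2-SVP in the gas phase that comes to -0.3 kcal/mol. As to that height, the blind forecast of 9.0 kcal/mol for the barrier in electronic energy above the separated molecules at ωB97M-V/def2-TZVP//B3LYP-D3(BJ)/def2-SVP in the gas phase was 9.3 kcal/mol too high. The two sides of the step are separated by a reaction energy in electronic energy between the separate, relaxed molecules of the two sides at ωB97M-V/def2-TZVP//B3LYP-D3(BJ)/def2-SVP in the gas phase that comes to -78.4 kcal/mol. The blind forecast of -62.0 kcal/mol for the reaction energy in electronic energy between the separate, relaxed molecules of the two sides at ωB97M-V/def2-TZVP//B3LYP-D3(BJ)/def2-SVP in the gas phase was 16.4 kcal/mol too high.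

The same saddle point can be quoted in other kinds of energy. Adding the vibrational ground level, going from electronic energy to electronic energy with zero-point energy at B3LYP-D3(BJ)/def2-SVP in the gas phase raises the barrier, counted from the separated molecules, by 1.6 kcal/mol. Next, going from electronic energy to enthalpy at B3LYP-D3(BJ)/def2-SVP in the gas phase moves the barrier, counted from the separated molecules, by 0.9 kcal/mol, which counts as about the same. With the entropy term included one finds a barrier in free energy (harmonic, 1 atm) above the separated molecules at ωB97M-V/def2-TZVP//B3LYP-D3(BJ)/def2-SVP in the gas phase that comes to 13.5 kcal/mol. The treatment of low modes after Grimme places each vibration's entropy between that of a harmonic oscillator and that of a free rotor, closer to the rotor the softer the vibration, while zero-point energy and enthalpy stay harmonic. Treated that way, the result is a barrier in free energy (low modes after Grimme, 1 atm) above the separated molecules at ωB97M-V/def2-TZVP//B3LYP-D3(BJ)/def2-SVP in the gas phase that comes to 13.6 kcal/mol. Changing the standard state leads to a barrier in free energy (harmonic, 1 M) above the separated molecules at ωB97M-V/def2-TZVP//B3LYP-D3(BJ)/def2-SVP in the gas phase that comes to 11.6 kcal/mol.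

Finally, keep the geometries and change the level: the barrier in electronic energy above the separated molecules in the gas phase, always with the saddle point and the minima on both sides as optimised at B3LYP-D3(BJ)/def2-SVP, comes to -5.1 kcal/mol at B3LYP-D3(BJ)/def2-SVP, -0.6 kcal/mol at M06-2X/def2-TZVP, -6.2 kcal/mol at PBE0-D3(BJ)/def2-SVP, -2.6 kcal/mol at PBE0-D3(BJ)/def2-TZVP and -0.3 kcal/mol at ωB97M-V/def2-TZVP.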